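Two groups catch my eye in `COC(=O)[C:4]([CH2:5][C@H:8](F)[CH:9]=[CH2:3])=[CH2:6]`. The ester group sits on C4, and the fluorine sits on C8. C4 also carries the methylene end C6 through a double bond, and it is joined through C5 to C8. C8 in turn holds C9, whose double bond runs out to the methylene end C3. The step as drawn is `COC(=O)[C:4]([CH2:5][C@H:8](F)[CH:9]=[CH2:3])=[CH2:6]>>COC(=O)[C:4](=[CH2:5])[CH2:6][CH2:3]/[CH:9]=[CH:8]/F`. Reading across the arrow, C3-C6 forms and C8-C5 breaks. C9-C8 rises to a double bond, which puts the fluorine on an alkene carbon, and C5-C4 rises to a double bond, which keeps the ester group on an alkene carbon. C3-C9 drops to a single bond, and C4-C6 drops to a single bond. The step drawn here, read from left to right, is a Cope rearrangement.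

At the saddle point the reacting atoms form a ring of six atoms, in a chair. That saddle point and the minima on both sides were optimised at B3LYP-D3(BJ)/def2-SVP in the gas phase, and every other level here is a single point on those same geometries. What I want from a paper is a barrier with its level attached. How high is the climb to this chair? How far does the number differ from level to level? And where does the product stand against the reactant?

For the energies, unless something else is named, barriers are counted from the reactant at its lowest located minimum and given in electronic energy, in the gas phase, at B3LYP-D3(BJ)/def2-SVP.

For a change of basis set, set against B3LYP-D3(BJ)/def2-SVP, B3LYP-D3(BJ)/def2-TZVP//B3LYP-D3(BJ)/def2-SVP raises the barrier, counted from the reactant at its lowest located minimum, by 1.3 kcal/mol; both barriers are in electronic energy in the gas phase. For a change of functional on the same basis set, set against B3LYP-D3(BJ)/def2-SVP, PBE0-D3(BJ)/def2-SVP//B3LYP-D3(BJ)/def2-SVP lowers the barrier, counted from the reactant at its lowest located minimum, by 2.4 kcal/mol; both barriers are in electronic energy in the gas phase. For the other change of functional on that basis set, set against B3LYP-D3(BJ)/def2-SVP, ωB97X-D/def2-SVP//B3LYP-D3(BJ)/def2-SVP raises the barrier, counted from the reactant at its lowest located minimum, by 2.9 kcal/mol; both barriers are in electronic energy in the gas phase.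

With the shifts in hand, the heights themselves come next, and the barrier in electronic energy above the reactant at its lowest located minimum in the gas phase, always with the saddle point and the minima on both sides as optimised at B3LYP-D3(BJ)/def2-SVP, comes to 29.7 kcal/mol at B3LYP-D3(BJ)/def2-SVP, 31.0 kcal/mol at B3LYP-D3(BJ)/def2-TZVP, 27.3 kcal/mol at PBE0-D3(BJ)/def2-SVP and 32.6 kcal/mol at ωB97X-D/def2-SVP.

For the product end of the step, the calculation gives a reaction energy of 0.8 kcal/mol at B3LYP-D3(BJ)/def2-SVP in the gas phase, in electronic energy, between the reactant and the product, each at its lowest located minimum. With the change of basis set it comes to a reaction energy of 1.0 kcal/mol at B3LYP-D3(BJ)/def2-TZVP//B3LYP-D3(BJ)/def2-SVP in the gas phase, in electronic energy, between the reactant and the product, each at its lowest located minimum. The two changes of functional give a reaction energy of 0.2 kcal/mol at PBE0-D3(BJ)/def2-SVP//B3LYP-D3(BJ)/def2-SVP in the gas phase, in electronic energy, between the reactant and the product, each at its lowest located minimum and a reaction energy of 0.3 kcal/mol at ωB97X-D/def2-SVP//B3LYP-D3(BJ)/def2-SVP in the gas phase, in electronic energy, between the reactant and the product, each at its lowest located minimum.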